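`Fc1cccc([C:9]#[N+:7][O-:5])c1.CO[C:8]#[CH:6]`

I start with the ring of five atoms in which the bonds change: C9, N7, O5, C8 and C6. Three of them come from one molecule and two from the other. I write the step out in full.

`Fc1cccc([C:9]#[N+:7][O-:5])c1.CO[C:8]#[CH:6]>>CO[c:8]1[o:5][n:7][c:9](-c2cccc(F)c2)[cH:6]1`

As drawn, from left to right, this step is a 1,3-dipolar cycloaddition of a nitrile oxide to an alkyne.

Now I read the partners. In `[O-:5][N+:7]#[C:9]c1cccc(F)c1` the chain runs from the fluorinated benzene ring to C9, from C9 to N7, and from N7 to O5. C9 and N7 share a triple bond. N7 carries the formal plus charge and O5 the formal minus charge. In `[CH:6]#[C:8]OC` C8 and C6 share a triple bond. C8 carries the methoxy group. C6 carries a hydrogen. Then I check the product, `CO[c:8]1[cH:6][c:9](-c2cccc(F)c2)[n:7][o:5]1`. Its ring runs O5, N7, C9, C6, C8 and back to O5. I count two new bonds in it, C9-C6 and O5-C8. That is my pair. C9 keeps the fluorinated benzene ring, C8 keeps the methoxy group, and C6 keeps its hydrogen. The methyl group stays on its oxygen. Nothing drawn breaks.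

The drawing leaves two things open: where the transition state lies, and how C9-C6 and O5-C8 stand to each other in time. I need the ground rules for the numbers now. The level is B3LYP-D3(BJ)/def2-SVP in the gas phase, the energies are given in electronic energy and a barrier is counted from the complex of the two partners, unless something else is named. Bond orders are Wiberg bond orders in the IAO basis.

Where does the transition state lie? The transition state is reached at 17% of the stretch of the path in which the bonds change. I look there at C9-C6 and O5-C8. 17% of the way along the stretch of the path in which the bonds change, the electronic energy at B3LYP-D3(BJ)/def2-SVP in the gas phase lies 14.9 kcal/mol above the complex of the two partners; C9-C6 measures 2.17 Å (bond order 0.28), O5-C8 measures 2.70 Å (0.12).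

That saddle point gives the step a 14.9 kcal/mol barrier above the complex of the two partners, in electronic energy at B3LYP-D3(BJ)/def2-SVP in the gas phase. Beside it I put an 18.6 kcal/mol barrier above the complex of the two partners, in electronic energy at ωB97M-V/def2-TZVP//B3LYP-D3(BJ)/def2-SVP in the gas phase.

Is this transition state early or late? At the transition state the two forming bonds stand, on average, at 17% of their change in bond order; under 40% counts as early and over 60% as late, so it is early; the per cent of the stretch measures something else, the place on the way.

Do C9-C6 and O5-C8 change together or one after the other? Along the path C9-C6 changes before O5-C8. C9-C6 has made half of its change by 33% of the stretch of the path in which the bonds change, and O5-C8 has made half of its change by 65% of that stretch. Along the path the bonds change in one stage.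

I turn to C9-C6 and O5-C8 once again. 99% of the way along the stretch of the path in which the bonds change, the electronic energy at B3LYP-D3(BJ)/def2-SVP in the gas phase lies 76.1 kcal/mol below the complex of the two partners; C9-C6 measures 1.45 Å (bond order 1.20), O5-C8 measures 1.44 Å (1.03). The point at 99% of that stretch is not the path's end: its energy stands 7.8 kcal/mol above the minimum at the product end of the path. The step has a reaction energy that comes to -83.9 kcal/mol between the minima at the two ends of the path, in electronic energy at B3LYP-D3(BJ)/def2-SVP in the gas phase.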